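`CN(C)[C:2](=[S:9])[O:6][CH2:5]/[CH:4]=[CH:1]/c1cccc(F)c1`

Good morning, everyone. Begin with the ring of six atoms in which the bonds change. Go round it with me: S9, C2, O6, C5, C4, C1, and from C1 back to S9. Here is the reaction as drawn, so that you have the structures in front of you: `CN(C)[C:2](=[S:9])[O:6][CH2:5]/[CH:4]=[CH:1]/c1cccc(F)c1>>CN(C)[C:2]([S:9][C@@H:1](c1cccc(F)c1)[CH:4]=[CH2:5])=[O:6]`. As drawn, from left to right, this step is a [3,3] rearrangement of an O-allylic thiono compound to the S-allylic thiolo compound, drawn as one step.

Read the left side along the chain. S9 is double-bonded to C2, C2 is joined to O6, O6 to the methylene carbon C5, C5 to C4, and C4 is double-bonded to C1. C2 also carries the dimethylamino group, and C1 carries the fluorinated phenyl ring. Now read the right side. S9 is bonded to C1, which keeps that ring and its link to C4. C4 is double-bonded to C5, now a methylene end, and O6 stays on C2.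

You can name the changes from the drawing alone. S9-C1 forms. O6-C5 breaks. C2-O6 rises to a double bond. S9-C2 drops to a single bond. C5-C4 rises to a double bond. C4-C1 drops to a single bond. In the calculation, the six reacting atoms at the transition state form a chair. The path has a single stage.

We need two conventions for the walk along the path. The setting, unless another is named: electronic energy, B3LYP-D3(BJ)/def2-SVP, the gas phase, with a barrier measured from the minimum at the reactant end of the path. Also, by bond order is meant the Wiberg bond order in the IAO basis, by charge the IAO charge.

Now keep your eyes on S9-C1 and O6-C5, the bonds drawn as forming and breaking. The point at 1% of the stretch of the path in which the bonds change has an electronic energy at B3LYP-D3(BJ)/def2-SVP in the gas phase of 17.5 kcal/mol above the minimum at the reactant end of the path, with 2.80 Å for S9-C1 (bond order 0.05), 1.51 Å for O6-C5 (0.84).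

Where does the transition state lie? Judged by how far the bond changes have come at the transition state, 42% on average (under 40% early, over 60% late), the transition state is central; the per cent of the stretch says where it lies on the way, which is another measure. On that other measure, 30% of the stretch of the path in which the bonds change lies before the transition state.

How high is the barrier? The calculation gives a barrier of 26.7 kcal/mol above the minimum at the reactant end of the path, in electronic energy at B3LYP-D3(BJ)/def2-SVP in the gas phase. Beside it stands a barrier of 32.6 kcal/mol above the minimum at the reactant end of the path, in electronic energy at ωB97M-V/def2-TZVP//B3LYP-D3(BJ)/def2-SVP in the gas phase.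

Which of the two bonds, S9-C1 or O6-C5, has come further at the transition state? At the transition state, O6-C5 is further along than S9-C1.

And do the bonds change together or one after the other? Along the path S9-C1 lags behind O6-C5. O6-C5 is half changed at 27% of the stretch of the path in which the bonds change, and S9-C1 is half changed at 50% of that stretch.

Look once more at S9 and at C5. The point at 50% of the stretch of the path in which the bonds change has an electronic energy at B3LYP-D3(BJ)/def2-SVP in the gas phase of 23.7 kcal/mol above the minimum at the reactant end of the path, with 2.49 Å for S9-C1 (bond order 0.48), 2.20 Å for O6-C5 (0.15).

The path goes on beyond the point at 50% of that stretch: the energy there is still 29.5 kcal/mol above the minimum at the product end of the path. The step has a -5.8 kcal/mol reaction energy between the minima at the two ends of the path, in electronic energy at B3LYP-D3(BJ)/def2-SVP in the gas phase.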